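What changes between which atoms in `C1C[N+:8]([O-:7])=[CH:6]C1.CN(C)[C:1]#[N:4]>>CN(C)[C:1]1=[N:4][C@@H:6]2CCC[N:8]2[O:7]1`?

Two bonds have to be made, C6-N4 and O7-C1, and none of the drawn bonds has to break outright. The step drawn here, read from left to right, is a 1,3-dipolar cycloaddition of a nitrone to a cyano group. Let us take the molecules one at a time. The nitrone `[O-:7][N+:8]1=[CH:6]CCC1` is a ring of five atoms: N8, C6 and three methylene carbons. N8 bears a formal positive charge and the oxygen O7, which has a formal negative charge; C6 is double-bonded to N8 and carries one hydrogen. The other molecule, `CN(C)[C:1]#[N:4]`, is dimethylcyanamide: its cyano group is C1 triple-bonded to N4, and a dimethylamino group stands on C1. In the product `CN(C)[C:1]1=[N:4][C@@H:6]2CCC[N:8]2[O:7]1`, C6-N8 drops to a single bond and N4-C1 is a double bond, with C1 bearing O7 and the dimethylamino group. A new five-membered ring runs O7, C1, N4, C6, N8, and it shares C6-N8 with the old ring. The formal charges are gone. C6 now carries a hydrogen, N4, N8 and a methylene carbon, and it is a stereocentre, drawn in one configuration.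

Nothing was optimised in a solvent model: the gas-phase geometries are kept, and the energy in such a model is computed on them as they are; a barrier is counted from the separated molecules; all barriers rest on electronic energies from B3LYP-D3(BJ)/def2-SVP. In the gas phase this step's barrier is 4.0 kcal/mol; in a conductor-like polarizable continuum model of acetonitrile it is 11.1 kcal/mol, a shift of +7.1 kcal/mol with the change of medium. Among the steps counted for the class, 56 in all, the median of the shifts is +4.1 kcal/mol, and +1.6 kcal/mol to +6.2 kcal/mol is the span of eight in ten; this step, itself counted, lies above that span. Turning to a further step of this class, the barrier in the conductor-like model of acetonitrile is estimated as the one in the gas phase plus 4.1 kcal/mol; the margin on that is 2.5 kcal/mol, the farthest that the span runs from its median; the margin tells how well the one medium's barrier can stand in for the other's, nothing on the continuum model's accuracy; at 2.5 kcal/mol the margin is over half of the median's 4.1 kcal/mol: the rule says which way the barrier shifts rather than how far. With this step's own numbers the rule reads 4.0 kcal/mol plus 4.1 kcal/mol, or 8.1 kcal/mol, while the conductor-like model of acetonitrile gives 11.1 kcal/mol; the two lie 3.0 kcal/mol apart, outside the margin; with nothing added the gap would be 7.1 kcal/mol.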